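Take the two structures as drawn, `O=[C:8]1[CH2:1][C@@:2](C2CCCC2)(C(F)(F)F)[O:7]1` and `O=[C:8]1[CH2:1][C@:2](C(=O)C(F)(F)F)(C(F)(F)F)[O:7]1`, and you will see one ring with one difference. Both are four-membered lactones. The ring atoms are C1, C2, O7 and C8, with C8 as the carbonyl carbon and C1 as a methylene. C2 carries a trifluoromethyl group in both. And its second group? In one member it is cyclopentyl, in the other trifluoroacetyl, so the varied group sits directly on a reacting atom.

What happens to the ring? Here is the labelled reaction of the cyclopentyl member: `O=[C:8]1[CH2:1][C@@:2](C2CCCC2)(C(F)(F)F)[O:7]1>>O=[C:8]=[CH2:1].FC(F)(F)[C:2](C1CCCC1)=[O:7]`. C1-C2 breaks and O7-C8 breaks. C1-C8 rises to a double bond, and C2-O7 rises to a double bond. Ketene leaves, and the rest ends as a ketone: `O=C(C1CCCC1)C(F)(F)F` in one member, `O=C(C(=O)C(F)(F)F)C(F)(F)F` in the other, where a second carbonyl group stands right beside the new one.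

What would you expect from the structures alone? The forecaster pictured a transition state with a partial positive charge on C2. Whatever stabilized that charge should lower the barrier, and whatever pulled electron density from C2 should raise it. The forecaster judged the cyclopentyl group a donor that would stabilize C2. The trifluoroacetyl group should withdraw electron density and leave the charge between two electron-poor groups. The forecaster also reasoned that the diketone product would make the reaction less favorable and that the transition state would move upward with it. The cyclopentyl member should therefore have the lower barrier by a clear gap.

What follows is electronic energy at ωB97M-V/def2-TZVP on geometries from B3LYP-D3(BJ)/def2-SVP in the gas phase wherever nothing else is named, with each barrier counted from the reactant at its lowest located minimum. The blind forecast that the cyclopentyl member would have the lower barrier does not hold: the barrier in electronic energy above the reactant at its lowest located minimum at ωB97M-V/def2-TZVP//B3LYP-D3(BJ)/def2-SVP in the gas phase for the trifluoroacetyl member, 53.2 kcal/mol, is lower than that for the cyclopentyl member, 57.8 kcal/mol. As for the size of the gap, the blind forecast of 5.0 kcal/mol for the gap by which the cyclopentyl member would lie below the other, both barriers taken in electronic energy above the reactant at its lowest located minimum at ωB97M-V/def2-TZVP//B3LYP-D3(BJ)/def2-SVP in the gas phase, came out 9.6 kcal/mol too large. Stated as one difference between the members, the barrier in electronic energy above the reactant at its lowest located minimum at ωB97M-V/def2-TZVP//B3LYP-D3(BJ)/def2-SVP in the gas phase of the cyclopentyl member lies 4.6 kcal/mol above that of the trifluoroacetyl member.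

What do the two saddle points look like? Bond orders are Wiberg bond orders in the IAO basis, at B3LYP-D3(BJ)/def2-SVP. The changed group stands on C2. The bond to ask about next is C1-C2, which links that atom to the methylene. How long is it at each saddle point? C1-C2 at the transition state of the cyclopentyl member, 2.11 Å, is longer than that bond at the transition state of the trifluoroacetyl member, 1.84 Å. Now go across the ring to O7-C8, the other ring bond that breaks. There, O7-C8 at the transition state of the cyclopentyl member, 1.97 Å, is shorter than that bond at the transition state of the trifluoroacetyl member, 2.28 Å.

How evenly do these two bonds change? The synchronicity at the transition state of the trifluoroacetyl member, 0.67, is smaller than that at the transition state of the cyclopentyl member, 0.92. At the transition state of the trifluoroacetyl member, C1-C2 is less advanced than O7-C8. And how far have they come on average? The mean share of their change in bond order that the two breaking bonds have made at the transition state of the trifluoroacetyl member, 64%, and that at the transition state of the cyclopentyl member, 65%, are about the same, and the transition state is late in both members.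

Where does the step end? The reaction energy in electronic energy between the separate, relaxed molecules of the two sides at ωB97M-V/def2-TZVP//B3LYP-D3(BJ)/def2-SVP in the gas phase for the cyclopentyl member, 33.4 kcal/mol, is lower than that for the trifluoroacetyl member, 37.3 kcal/mol. The geometry calculation has barriers of its own, and there the barrier in electronic energy above the reactant at its lowest located minimum at B3LYP-D3(BJ)/def2-SVP in the gas phase for the cyclopentyl member, 54.3 kcal/mol, is higher than that for the trifluoroacetyl member, 52.6 kcal/mol.

Does the O7-C8 distance at the transition state go along with the barrier in this pair?

In this pair the lower barrier in electronic energy above the reactant at its lowest located minimum at ωB97M-V/def2-TZVP//B3LYP-D3(BJ)/def2-SVP in the gas phase goes with the longer O7-C8 distance at the transition state.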